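`C[C@@:2]12[CH:8]=[CH:9][C@@H:10]([CH2:7][CH2:4]1)[C:1](C)=[C:11]2C#N`

C2-C4 and C10-C7 are the two bonds to find in this drawing: `C[C@@:2]12[CH:8]=[CH:9][C@@H:10]([CH2:7][CH2:4]1)[C:1](C)=[C:11]2C#N>>C[c:2]1[cH:8][cH:9][cH:10][c:1](C)[c:11]1C#N.[CH2:7]=[CH2:4]`. The step drawn here, read from left to right, is a retro-Diels-Alder loss of an alkene from a bicyclooctadiene to an arene. What do you start from? You start from `C[C:1]1=[C:11](C#N)[C@:2]2(C)[CH:8]=[CH:9][C@H:10]1[CH2:7][CH2:4]2`, which has a six-membered ring of C2, C8, C9, C10, C1 and C11, with double bonds at C8-C9 and C1-C11. A two-carbon bridge of C4 and C7 spans that ring from C2 to C10. What has to be broken? C2-C4 breaks and C10-C7 breaks, and C4 and C7 come away as one molecule. What has to be made? C7-C4 rises to a double bond, which gives ethene, `[CH2:7]=[CH2:4]`, and no pair of atoms that stood apart in the reactant gets a new bond. The six-membered ring ends as the arene `C[c:2]1[cH:8][cH:9][cH:10][c:1](C)[c:11]1C#N`. And what sits at the reacting atoms? C2 carries a methyl group and C10 a hydrogen, while C4 and C7 are methylene carbons. C11, the ring neighbour of C2, bears the cyano group, and C1, the ring neighbour of C10, bears the second methyl group. The zero of every barrier is the reactant at its lowest located minimum; the structures are the gas-phase ones throughout, and a solvent model is laid on them in single-point calculations; the level is B3LYP-D3(BJ)/def2-SVP throughout, and the kind of energy is electronic. The barrier of this step is 29.9 kcal/mol in the gas phase, 29.7 kcal/mol in a conductor-like polarizable continuum model of toluene: a change of -0.2 kcal/mol. Among the steps counted for the class, 158 in all, this change of medium moves the barrier by -0.4 kcal/mol in the median; -0.6 kcal/mol to -0.1 kcal/mol covers eight of ten steps; this step, itself counted, lies within that span. Should a further step of the class come up, its barrier in the gas phase less 0.4 kcal/mol stands for the one in the conductor-like model of toluene, in most cases within 0.3 kcal/mol (so far does the span reach from its median); such a margin leaves the continuum model's own error aside; more than half of the median shift is margin here (0.3 kcal/mol of 0.4 kcal/mol): the direction carries to a further step, the size much less so. Worked through for this step, 29.9 kcal/mol less 0.4 kcal/mol equals 29.5 kcal/mol; in the conductor-like model of toluene the calculation finds 29.7 kcal/mol, so that 0.2 kcal/mol lies between the two, inside the margin; the barrier in the gas phase, left as it is, lies just as far from the value computed in the conductor-like model of toluene, 0.2 kcal/mol.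

How often such an estimate holds was counted on some computed cases of the class; for further cases it may hold less often.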